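Student: What has to happen between these two molecules, how far has each bond come at the saddle point, and how high is the barrier?

Tutor: Let us read the drawing before any number. The whole step is `CO/[C:2](=[N:5]/[H])[CH2:7]O.[NH:9]=[CH2:8]>>CO[C:2]#[N:5].O[CH2:7][CH2:8][NH2:9]`. The first reactant, `CO/[C:2](=[N:5]/[H])[CH2:7]O`, has a central carbon C2 that carries three things: a methoxy group, a double bond to N5, and the methylene carbon C7. N5 bears the hydrogen H5, and C7 bears a hydroxyl group. The second reactant, `[NH:9]=[CH2:8]`, is a two-atom chain: the methylene carbon C8 doubly bonded to N9, which has one hydrogen of its own.

Now compare with the products, `CO[C:2]#[N:5]` and `O[CH2:7][CH2:8][NH2:9]`. C7-C8 forms and N9-H5 forms. C7-C2 breaks and H5-N5 breaks. In the product, C2 and N5 are drawn with a triple bond, and C8 and N9 with a single bond. The six reacting atoms C7, C2, N5, H5, N9 and C8 form a ring at the transition state, so the hydroxymethyl group and the hydrogen both change partners within one ring.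

What would one expect from the structures alone? A forecaster who saw no number reasoned that the step should be demanding, since a carbon-carbon single bond has to be given up and a carbon-nitrogen double bond has to be pushed up to a triple bond. The forecaster thought that the methoxy group on C2 would help by donating into the developing cyanate unit. Even so, the forecaster expected the carbon-carbon cleavage to make up the main cost of the barrier. On the hydrogen, the forecaster judged N9 to be a good base and expected N5 to become a weakly basic nitrogen, so H5 should sit closer to N9 than to N5. The forecaster also expected the forming bond to H5 to be somewhat further along than the breaking one.

Now the saddle point itself. The calculation gives 2.53 Å for C7-C8 and 1.07 Å for N9-H5 and 2.17 Å for C7-C2 and 1.66 Å for H5-N5 at the transition state. On the new bond to hydrogen: the forecast of 1.25 Å for N9-H5 is 0.18 Å longer than the calculated value. On the old one: the forecast of 1.35 Å for H5-N5 is 0.31 Å shorter than the calculated value.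

Lengths alone do not say how far a bond has changed, so we need bond orders, and a word on what they are: charges are IAO charges and bond orders are Wiberg bond orders in the IAO basis, at B3LYP-D3(BJ)/def2-SVP on the data set's geometries. For the two bonds to hydrogen, N9-H5 has made 76% of its change in bond order at the transition state, and H5-N5 has made 80% of its change in bond order. On these two bonds: the blind forecast that N9-H5 would be further along than H5-N5 at the transition state stays open: the calculation does not settle it. The carbon skeleton gives another picture: C7-C2 has made 59% of its change in bond order at the transition state, and C7-C8 has made 28% of its change in bond order. Setting hydrogen against carbon, at the transition state, C7-C8 is less advanced than N9-H5, and H5-N5 is further along than C7-C2 at the transition state. Within the carbon pair, at the transition state, C7-C2 is further along than C7-C8. The two bonds that only change their order show a C2-N5 bond order of 2.40 at the transition state and a C8-N9 bond order of 1.52. Where does that leave C7, which sits between its two carbon partners? The calculation puts -0.21 e on C7 and 0.23 e on C2. As an overall measure, on average the four forming and breaking bonds stand at 61% of their change in bond order, and this is a late transition state.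

Only now the energies, and with them a convention: energies are given in electronic energy at B3LYP-D3/TZVP in the gas phase, unless something else is named, and a barrier is counted from the separate reactants, each as the data set optimised it on its own. The RGD1 data set gives the energies, at B3LYP-D3/TZVP; ours, on the set's geometries, are the bond orders and charges, at B3LYP-D3(BJ)/def2-SVP; the set assigned the saddle point to this reaction with a trained classifier, and it reports no path followed from it at a DFT level. For the forward direction the calculation gives a 70.4 kcal/mol barrier in electronic energy at B3LYP-D3/TZVP in the gas phase (above the separate reactants, each as the data set optimised it on its own). On the height of that climb: the blind forecast of 38.0 kcal/mol for the barrier in electronic energy at B3LYP-D3/TZVP in the gas phase (above the separate reactants, each as the data set optimised it on its own) lies 32.4 kcal/mol under the calculated value. How do the two sides compare? The calculation gives a reaction energy in electronic energy at B3LYP-D3/TZVP in the gas phase (between the molecules of the two sides, each as the data set optimised it on its own) that comes to -0.5 kcal/mol. For the way back it gives a reverse barrier of 70.9 kcal/mol in electronic energy at B3LYP-D3/TZVP in the gas phase (above the separate products, each as the data set optimised it on its own).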